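`C/[C:6](C[N:2]=[C:9]=O)=[CH:4]/N`

Student: How much does the barrier for closing this isocyanate onto its own alkene depend on the level that is quoted with it?

Tutor: Start with the bonds. C4-C9 forms and C6-N2 forms, both in the same step. The C6-C4 double bond of the alkene drops to a single bond, and the N2-C9 double bond of the isocyanate drops to a single bond as well. The starting material is `C/[C:6](C[N:2]=[C:9]=O)=[CH:4]/N`. In it C6 carries a methyl group and a methylene group, and that methylene group leads on to N2. C4 carries the amino group, and C9 carries the oxygen. The product is `C[C:6]12C[N:2]1[C:9](=O)[CH:4]2N`. Here N2 is bonded to C6 and to C9, and C4 is bonded to C9 and to C6, so a four-membered ring with a carbonyl group has closed. The methylene group, N2 and C6 make up a three-membered ring beside it. At the saddle point the reacting atoms C4, C9, N2 and C6 form a ring of four atoms.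

The saddle point and the minima on both sides of it were optimised at B3LYP-D3(BJ)/def2-SVP in the gas phase. The other two levels are single points on those geometries. Two questions are open. How does the barrier move when the level changes? And how high is it at each level?

A word on conventions comes before any energy: energies are given in electronic energy at B3LYP-D3(BJ)/def2-SVP in the gas phase, unless something else is named, and a barrier is counted from the minimum at the reactant end of the path.

Take the shifts in turn. Going from B3LYP-D3(BJ)/def2-SVP to M06-2X/def2-TZVP//B3LYP-D3(BJ)/def2-SVP, in electronic energy in the gas phase, moves the barrier, counted from the minimum at the reactant end of the path, by 0.4 kcal/mol, which counts as about the same. For the other level, going from B3LYP-D3(BJ)/def2-SVP to ωB97M-V/def2-TZVP//B3LYP-D3(BJ)/def2-SVP, in electronic energy in the gas phase, lowers the barrier, counted from the minimum at the reactant end of the path, by 3.3 kcal/mol.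

Now the barriers themselves, in the same order of levels: with the saddle point and the minima on both sides kept as optimised at B3LYP-D3(BJ)/def2-SVP, the barrier in electronic energy above the minimum at the reactant end of the path in the gas phase comes to 58.5 kcal/mol at B3LYP-D3(BJ)/def2-SVP, 58.9 kcal/mol at M06-2X/def2-TZVP and 55.2 kcal/mol at ωB97M-V/def2-TZVP.

What about the energy of the bicyclic product relative to the open chain? At the geometry's own level the calculation gives a 37.4 kcal/mol reaction energy in electronic energy between the minima at the two ends of the path at B3LYP-D3(BJ)/def2-SVP in the gas phase. Next the calculation gives a 30.7 kcal/mol reaction energy in electronic energy between the minima at the two ends of the path at M06-2X/def2-TZVP//B3LYP-D3(BJ)/def2-SVP in the gas phase. For the remaining level it gives a 28.4 kcal/mol reaction energy in electronic energy between the minima at the two ends of the path at ωB97M-V/def2-TZVP//B3LYP-D3(BJ)/def2-SVP in the gas phase.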